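In the ketene `O=[C:8]=[CH:1]F`, C1 carries one fluorine and one hydrogen and is double-bonded to C8, which in turn is double-bonded to the ketene oxygen. In the aldehyde `[O:9]=[CH:7]c1cccc(C(F)(F)F)c1`, C7 carries a hydrogen and an aromatic ring and is double-bonded to O9. That ring bears a trifluoromethyl group in the meta position relative to C7. Fluorine thus sits directly on one carbon that takes part in the change, and the aromatic ring directly on the other.

The step drawn here, read from left to right, is a [2+2] cycloaddition of a ketene with a carbonyl compound to a beta-lactone.

The product `O=[C:8]1[O:9][C@@H:7](c2cccc(C(F)(F)F)c2)[C@@H:1]1F` shows what has to change. C1-C7 is a new bond and C8-O9 is a new bond, while C1-C8 drops to a single bond and C7-O9 drops to a single bond. Two bonds form, and a ring of four atoms closes, with C8, C1, C7 and O9 as its members. C8 keeps its other oxygen as a carbonyl group.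

The saddle point of this step and the minima on both sides were optimised at B3LYP-D3(BJ)/def2-SVP in the gas phase. Every other level discussed here is a single point on those geometries. What these calculations can show is the size of each difference for this one saddle point; which level is right lies outside what they show. Two questions remain open. How high is the barrier, and how far does its number differ from level to level? And what is the reaction energy at each level?

Barriers are counted from the separated molecules; unless something else is named they are given in electronic energy, in the gas phase, at B3LYP-D3(BJ)/def2-SVP. Two single-point levels stand beside the geometry's own, and the shifts come first. Set against B3LYP-D3(BJ)/def2-SVP, B3LYP/6-31G(d)//B3LYP-D3(BJ)/def2-SVP raises the barrier, counted from the separated molecules, by 3.2 kcal/mol, both in electronic energy in the gas phase. Set against B3LYP-D3(BJ)/def2-SVP, M06-2X/6-31G(d)//B3LYP-D3(BJ)/def2-SVP raises the barrier, counted from the separated molecules, by 4.3 kcal/mol, both in electronic energy in the gas phase.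

Those are differences, and the barriers themselves come next. For this one saddle point, the barrier in electronic energy above the separated molecules in the gas phase, always with the saddle point and the minima on both sides as optimised at B3LYP-D3(BJ)/def2-SVP, comes to 5.7 kcal/mol at B3LYP-D3(BJ)/def2-SVP, 8.9 kcal/mol at B3LYP/6-31G(d) and 10.0 kcal/mol at M06-2X/6-31G(d).

The reaction energies compare the separate ketene and aldehyde on one side with the product on the other. For the step as drawn, the calculation has a reaction energy of -39.7 kcal/mol in electronic energy between the separate, relaxed molecules of the two sides at B3LYP-D3(BJ)/def2-SVP in the gas phase. Next stands a reaction energy of -36.4 kcal/mol in electronic energy between the separate, relaxed molecules of the two sides at B3LYP/6-31G(d)//B3LYP-D3(BJ)/def2-SVP in the gas phase. The second single-point level brings a reaction energy of -45.2 kcal/mol in electronic energy between the separate, relaxed molecules of the two sides at M06-2X/6-31G(d)//B3LYP-D3(BJ)/def2-SVP in the gas phase.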